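`O=C1CC[N+:8](=[CH2:7])[N-:2]1.Cl[C:4]#[CH:3]`

Two bonds have to be made, C7-C4 and N2-C3, and none has to be broken, in `O=C1CC[N+:8](=[CH2:7])[N-:2]1.Cl[C:4]#[CH:3]>>O=C1CC[N:8]2[CH2:7][C:4](Cl)=[CH:3][N:2]12`. As drawn, from left to right, this step is a 1,3-dipolar cycloaddition of an azomethine imine to an alkyne. The first reactant, `[CH2:7]=[N+:8]1CCC(=O)[N-:2]1`, is a five-membered ring built from two adjacent nitrogens, two methylene carbons and a carbonyl carbon. N2 carries the formal negative charge and is bonded to the carbonyl carbon and to N8. N8 carries the formal positive charge and, outside the ring, has a double bond to C7, a methylene end with two hydrogens. The second reactant, `[CH:3]#[C:4]Cl`, is an alkyne of two carbons joined by a triple bond: C4 bears chlorine and C3 bears hydrogen. C7 bonds to the chlorine-bearing C4, and N2 bonds to the hydrogen-bearing C3. In the same step C7-N8 drops to a single bond, and C4-C3 changes from a triple to a double bond. The product, `O=C1CC[N:8]2[CH2:7][C:4](Cl)=[CH:3][N:2]12`, has a new five-membered ring made of N8, C7, C4, C3 and N2, which shares both nitrogens with the original ring. Both nitrogens are neutral in it, and C4 now bears chlorine on a ring double bond.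
In the steps of this class two molecules meet at the saddle point; either barrier is a height above the separated molecules; energies, harmonic frequencies and geometries are from B3LYP-D3(BJ)/def2-SVP, each gas ideal, 1 atm, 298.15 K. Zero-point energy, thermal enthalpy and entropy all change on the way up; the first two changes, and minus the temperature times the third, make the electronic barrier a free energy of activation. This step's barrier: 6.0 kcal/mol in electronic energy, 18.3 kcal/mol in free energy; the correction is +12.3 kcal/mol. The entropy term alone comes to +11.9 kcal/mol: at the saddle point two molecules move as one unit, and free motion has turned into vibration. 392 steps counted for the class: a median correction of +13.9 kcal/mol, four in five between +12.7 kcal/mol and +15.4 kcal/mol; this step's correction lies under that range. To estimate a further step of this class, add 13.9 kcal/mol to its electronic barrier and expect to be within 1.5 kcal/mol, as for at least four in five counted steps. Here: 6.0 kcal/mol plus 13.9 kcal/mol makes 19.9 kcal/mol, against 18.3 kcal/mol computed: 1.6 kcal/mol apart, outside the margin.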